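Bonds to make and break, by label, in `Cc1ccc(C(=O)[N:2]=[S@@:6](C)[CH2:7][CH3:4])cc1>>[CH2:4]=[CH2:7].Cc1ccc(C(=O)[NH:2][S:6]C)cc1`: H4-N2 forms, H4-C4 breaks and C7-S6 breaks. The starting material is a single neutral molecule with a sulfur doubly bonded to a nitrogen, and that nitrogen carries an acyl group. S6 bears a methyl group and an ethyl group besides N2, and it is drawn as a defined stereocentre. The ethyl group is joined to sulfur through its methylene carbon C7. C4 is the end methyl carbon of that ethyl group, and H4 is one of the three hydrogens on C4, which places it on the beta carbon as seen from sulfur. N2 is bonded to the carbonyl carbon of a para-methylbenzoyl group, with the aryl ring attached directly to that carbonyl carbon. One molecule goes in and two come out. The first product is ethene, in which C4-C7 rises to a double bond. In the second product, N2 bears the former H4, the acyl group and S6 through a sulfur-nitrogen bond drawn single, and S6 bears N2 and its methyl group.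

This reaction's class has a card (a summary in numbers, counted over reactions of one class), which rests on 40 reactions of our own computing; each is, as drawn, a syn elimination of a sulfilimine over five centres, the nitrogen taking the beta hydrogen, giving an alkene and a sulfenamide; all of them start from an N-acylsulfilimine with an ethyl group or a tert-butyl group on sulfur, or an N-sulfonylsulfilimine with an ethyl group or a tert-butyl group on sulfur. All energies here are electronic, at ωB97M-V/def2-TZVP//B3LYP-D3(BJ)/def2-SVP in the gas phase, and a barrier is measured from the minimum at the reactant end of the path. Eight of ten barriers of the card lie between 30.0 kcal/mol and 35.7 kcal/mol; the median is 33.9 kcal/mol. Estimating each member by the median of all the others gives a mean absolute error of 1.7 kcal/mol, and 70% of the members come out within two kcal/mol. For this reaction, left out of the count, the card says 33.7 kcal/mol. The calculation on this reaction itself puts the barrier at 35.0 kcal/mol. Of the card's barriers eight in ten fill a range, and this one lies inside it. The estimate missed by 1.3 kcal/mol, too low; that is smaller than the card's mean error of 1.7 kcal/mol. At the saddle point, H4-N2: between 1.40 Å and 1.47 Å in eight of ten of the card's reactions, 1.43 Å by the card's estimate, 1.40 Å in the calculation; H4-C4: between 1.25 Å and 1.30 Å in eight of ten of the card's reactions, 1.28 Å by the card's estimate, 1.30 Å in the calculation; C7-S6: between 2.39 Å and 2.55 Å in eight of ten of the card's reactions, 2.41 Å by the card's estimate, 2.39 Å in the calculation.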